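What do the drawn structures settle before any energy is known? The step is `C[N-:4][N+:6]#[C:2]C(F)(F)F.C/[CH:5]=[CH:1]/C1OCCO1>>C[N:4]1[N:6]=[C:2](C(F)(F)F)[C@H:5](C)[C@H:1]1C1OCCO1`. C2 carries a trifluoromethyl group and N4 a methyl group, with N6 between them. On the other partner, C5 carries a methyl group and C1 carries a dioxolane ring. The step drawn here, read from left to right, is a 1,3-dipolar cycloaddition of a nitrile imine to an alkene. C2-C5 forms and N4-C1 forms in the same step, while C5-C1 drops to a single bond and C2-N6 drops from a triple to a double bond. The product holds a five-membered ring.

How high should the barrier be, judging from the structures alone? The forecaster thought the dipole reactive. It expected the trifluoromethyl group on C2 to lower the unoccupied orbital of the dipole. It reasoned that the methyl group on C5 would raise the occupied orbital of the alkene slightly. The forecaster argued that substitution at both alkene carbons would push the barrier up. It judged the alkene a sluggish partner.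

And how far down should the step go? The forecaster reasoned that two pi bonds would be traded for two sigma bonds. It expected the loss of the dipole's zwitterionic character to add to the energy released. The forecaster concluded that the reaction should run strongly downhill.

Which energy is meant when a barrier is named? That has to be fixed first: here the level is ωB97M-V/def2-TZVP//B3LYP-D3(BJ)/def2-SVP in the gas phase, energies are told in electronic energy and a barrier is measured from the separated molecules, save where something else is named. The saddle point then stands at a 6.7 kcal/mol barrier in electronic energy above the separated molecules at ωB97M-V/def2-TZVP//B3LYP-D3(BJ)/def2-SVP in the gas phase. Concerning its height, the blind forecast of 13.5 kcal/mol for the barrier in electronic energy above the separated molecules at ωB97M-V/def2-TZVP//B3LYP-D3(BJ)/def2-SVP in the gas phase proved 6.8 kcal/mol too high.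

Does zero-point energy disturb that number? With it the step shows a 7.5 kcal/mol barrier in electronic energy with zero-point energy above the separated molecules at ωB97M-V/def2-TZVP//B3LYP-D3(BJ)/def2-SVP in the gas phase. What about enthalpy? The step then has a 7.1 kcal/mol barrier in enthalpy above the separated molecules at ωB97M-V/def2-TZVP//B3LYP-D3(BJ)/def2-SVP in the gas phase. The barrier, counted from the separated molecules, moves by 0.4 kcal/mol when enthalpy takes the place of electronic energy at B3LYP-D3(BJ)/def2-SVP in the gas phase: the two values count as about the same.

The next question is free energy. The harmonic treatment brings a 21.7 kcal/mol barrier in free energy (harmonic, 1 atm) above the separated molecules at ωB97M-V/def2-TZVP//B3LYP-D3(BJ)/def2-SVP in the gas phase. The barrier, counted from the separated molecules, rises by 15.0 kcal/mol when free energy (harmonic, 1 atm) takes the place of electronic energy at B3LYP-D3(BJ)/def2-SVP in the gas phase. Does the treatment of the low modes matter? The Grimme treatment brings a 22.1 kcal/mol barrier in free energy (low modes after Grimme, 1 atm) above the separated molecules at ωB97M-V/def2-TZVP//B3LYP-D3(BJ)/def2-SVP in the gas phase.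

One choice remains open. The standard state of a free energy among dissolved molecules is the fixed reference concentration at which every species is counted. The harmonic treatment on that footing brings a 19.8 kcal/mol barrier in free energy (harmonic, 1 M) above the separated molecules at ωB97M-V/def2-TZVP//B3LYP-D3(BJ)/def2-SVP in the gas phase. The Grimme treatment on that footing brings a 20.2 kcal/mol barrier in free energy (low modes after Grimme, 1 M) above the separated molecules at ωB97M-V/def2-TZVP//B3LYP-D3(BJ)/def2-SVP in the gas phase.

Where does the step lead? The path has a reaction energy of -63.9 kcal/mol in electronic energy between the minima at the two ends of the path at B3LYP-D3(BJ)/def2-SVP in the gas phase. The path also has a reaction energy of -70.3 kcal/mol in electronic energy between the minima at the two ends of the path at ωB97M-V/def2-TZVP//B3LYP-D3(BJ)/def2-SVP in the gas phase. The step has a reaction energy of -77.1 kcal/mol in electronic energy between the separate, relaxed molecules of the two sides at ωB97M-V/def2-TZVP//B3LYP-D3(BJ)/def2-SVP in the gas phase. The blind forecast of -50.0 kcal/mol for the reaction energy in electronic energy between the separate, relaxed molecules of the two sides at ωB97M-V/def2-TZVP//B3LYP-D3(BJ)/def2-SVP in the gas phase proved 27.1 kcal/mol too high.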